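What has to be made and broken in this step, and how much room should I leave around its barrier?

In `C[C:5](=O)[NH:3]/[C:2](O)=[N:6]/O>>[H]/[N:3]=[C:2](\O)[N:6](O)[C:5](C)=O`, the bond to make is C5-N6 and the bond to break is N3-C5. A carbon-nitrogen bond forms, a carbon-nitrogen bond breaks, a carbon-nitrogen single bond becomes a double bond and a carbon-nitrogen double bond becomes a single bond: this step and the other members of its class, steps that start from one molecule, taken from two public data sets and computed anew, share this pattern of bonds. Of a structure only the changing bonds, and which of them have an atom in common, decide on membership; 9 non-hydrogen atoms is the largest member's size.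

Take the reactant atom by atom. It is an open chain. C5 is the carbonyl carbon of an acetyl group: it bears a methyl group and a doubly bonded oxygen, and its third bond goes to N3. N3 carries one hydrogen and links C5 to C2. C2 bears a hydroxyl group and is double-bonded to N6, and N6 bears a hydroxyl group of its own. The path along the chain from C5 to N6 runs through N3 and C2.

At the saddle point the reacting atoms form a ring of four atoms: C5, N3, C2 and N6. In the product the acetyl group stands on N6, which now bears C2, C5 and its hydroxyl group through three single bonds. N3-C2 rises to a double bond, C2-N6 drops to a single bond, and N3 now bears only C2 and its hydrogen.

Electronic energies in the gas phase, barriers from the minimum at the reactant end of the path; both levels on geometries from B3LYP-D3(BJ)/def2-SVP. At M06-2X/def2-TZVP this step's barrier is 42.8 kcal/mol, at ωB97M-V/def2-TZVP 41.4 kcal/mol: a move by -1.4 kcal/mol. Eight of ten of the 83 steps of its class computed alike show a move between -2.7 kcal/mol and -1.2 kcal/mol, with a median of -1.7 kcal/mol: this step lies inside that span. The barrier at ωB97M-V/def2-TZVP of a next step computed alike is estimated by its barrier at M06-2X/def2-TZVP with the class's median added, give or take 1.0 kcal/mol: the sum lay that near in eight of ten or more of the steps counted. If nothing is added, this step's barrier at M06-2X/def2-TZVP is 1.4 kcal/mol off the one at ωB97M-V/def2-TZVP; the class's median added gives a sum of 41.1 kcal/mol, 0.3 kcal/mol away: within the allowance. This step is one of the 83 steps counted.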